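Which bonds have to be made and broken in `CS[C:5](=[S:4])[O:7][CH2:9][C@@H:6](C)F>>CS[C:5]([SH:4])=[O:7].C[C:6](F)=[CH2:9]`?

The step drawn here, read from left to right, is a Chugaev elimination.

Let us take your question bond by bond. H6-S4 forms, and it is the one new bond between atoms that are unconnected in the reactant. H6-C6 breaks, and C9-O7 breaks as well. Three further bonds stay in place and change their order: C6-C9 rises to a double bond, O7-C5 rises to a double bond, and C5-S4 drops to a single bond.

Now look at the molecule that carries these changes. The reactant, `CS[C:5](=[S:4])[O:7][CH2:9][C@@H:6](C)F`, is a xanthate ester. Its central carbon, C5, bears the sulfur S4 by a double bond, the oxygen O7 by a single bond, and a methylthio group. O7 links C5 to the methylene carbon C9, and C9 is joined to C6. C6 is a stereocentre, and it bears a methyl group, a fluorine atom, H6 and C9. So the hydrogen that changes partners stands on the carbon that carries the fluorine, and its new partner is S4. At the saddle point the reacting atoms S4, C5, O7, C9, C6 and H6 form a ring of six atoms. The methyl group and the fluorine atom on C6 stay attached, and so does the methylthio group on C5.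

Two molecules come out. What is new in `CS[C:5](=[O:7])[SH:4]` is the carbonyl group at C5 and the thiol group at S4. What is new in `[CH2:9]=[C:6](C)F` is the alkene: C6 now bears no hydrogen, and C9 is a methylene end.

B3LYP-D3(BJ)/def2-SVP, gas phase, for energies, geometries and harmonic frequencies alike; in this class one molecule passes through the saddle point, and both barriers count from the reactant at its lowest located minimum.

Added here is the change in zero-point energy, the energy that a molecule's vibrations keep even at absolute zero.

This reaction's barrier: 43.2 kcal/mol in electronic energy, 38.5 kcal/mol with zero-point energy; the correction is -4.7 kcal/mol.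

109 reactions of the class are counted: their median correction is -4.5 kcal/mol, and four of five run from -5.2 kcal/mol to -3.6 kcal/mol.

For a further reaction of the class: its electronic barrier less 4.5 kcal/mol, margin 0.9 kcal/mol: enough in at least four of five counted reactions.

43.2 kcal/mol less 4.5 kcal/mol leaves 38.7 kcal/mol; computed: 38.5 kcal/mol; the gap, 0.2 kcal/mol, lies inside the margin.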